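Which bonds must be made and broken in `c1cc(F)ccc1/[N:1]=[CH:11]\c1ccc(NCc2cccc(Cl)c2)cn1.[CH:2](/C)=[CH:8]\[N:6]1CCC[C@H]1[C:7]([OH:10])=O>>c1c(NCc2cc(ccc2)Cl)cnc(c1)[C@H:11]([C@@H:2](C)/[CH:8]=[N+:6]1/CCC[C@H]1[C:7](=O)[O-:10])[NH:1]c1ccc(F)cc1`? The labels answer that. C11-C2 forms, N1-H10 forms, and H10-O10 breaks: two bonds form and one breaks. Hydrogen H10 stands on O10 in the reactant and on N1 in the product. C8-C2 drops to a single bond, N1-C11 turns into a single bond, and N6-C8 turns into a double bond. The product bears a formal positive charge on N6 and a formal negative charge on O10. What happens here is an addition of a proline enamine to an imine.

Now the open questions. How high is the saddle point of this step? Which kind of energy is being quoted? From which zero is it counted? A sceptic wants the terms fixed before any figure: the measure is gas-phase electronic energy, from the isolated molecules, unless said otherwise. OrbMol v2 (a neural network potential) produced the geometries and energies.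

In the calculation the saddle point carries a 7.4 kcal/mol barrier, in electronic energy, above the separate molecules. That figure holds no vibrations, so what happens to it when they enter? One term needs defining here. Treating low modes after Grimme places the entropy of each vibration between that of a harmonic oscillator and that of a free rotor, the softer the vibration the closer to the rotor, while zero-point energy and enthalpy stay harmonic. Free energy (low modes after Grimme, at 298 K and 1 atm) in place of electronic energy lifts the barrier counted from the separated molecules by 17.6 kcal/mol. The step then has a 25.0 kcal/mol barrier, in free energy, above the separate molecules. The barrier comes from one initial conformer.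

A second thing has to be known: from where is the barrier counted? Two partners allow two zeros. From the complex of both partners the electronic barrier is 12.8 kcal/mol higher than from the isolated molecules. The computed step has a 20.2 kcal/mol barrier, in electronic energy, above the complex of both partners. Beside it stands a 22.9 kcal/mol barrier, in free energy, above the complex of both partners.

And where does the step lead? This step has a reaction energy of 3.3 kcal/mol, in electronic energy, between the two end minima (the zero here is the complex, not the separated molecules). The potential approximates ωB97M-V in def2-TZVPD. The energy of the saddle point was lowered by three tenths of a kcal/mol, a shift fitted to DFT on related steps. Electronic energies include no zero-point energy, while a hydrogen moves in this step.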